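I start with the groups on the reacting atoms. One partner is `[CH2:6]=[S+:3][O-:9]`, the other `C[C:1](C)=[CH:5]C(F)(F)F`. C1 carries two methyl groups. C5 carries one hydrogen and the trifluoromethyl group. C6 is a methylene end bonded to S3, and O9 is the other atom on S3. The right side of the arrow is `C[C:1]1(C)[O:9][S:3][CH2:6][C@@H:5]1C(F)(F)F`.

As drawn, from left to right, this step is a 1,3-dipolar cycloaddition of a sulfine (a thiocarbonyl oxide) to an alkene.

I commit to the bookkeeping. Two bonds must form: C6-C5 and O9-C1. C5-C1 drops to a single bond. C6-S3 drops to a single bond. The drawn product has a ring of five atoms: C1, O9, S3, C6 and C5.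

How high is the climb? The forecaster expected a reactive dipole with a weak sulfur-oxygen pi system. It reasoned that the groups on C1 and C5 would raise the barrier somewhat.

And how far down does the step go? The forecaster reasoned that the weak, polarized sulfur-oxygen bond of the dipole would make the exchange of two pi bonds for two new single bonds favourable. It expected the weak sulfur-oxygen single bond of the product and the substituted C1 to temper that gain.

Now I need numbers. The level is ωB97M-V/def2-TZVP//B3LYP-D3(BJ)/def2-SVP in the gas phase and the energies are given in electronic energy, unless something else is named; a barrier is counted from the separated molecules. The calculation arrives at a barrier in electronic energy above the separated molecules at ωB97M-V/def2-TZVP//B3LYP-D3(BJ)/def2-SVP in the gas phase that comes to 17.3 kcal/mol. The blind forecast of 15.0 kcal/mol for the barrier in electronic energy above the separated molecules at ωB97M-V/def2-TZVP//B3LYP-D3(BJ)/def2-SVP in the gas phase lies 2.3 kcal/mol under the calculated value.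

I go through the kinds of energy one at a time. With the zero-point term included, I have a barrier in electronic energy with zero-point energy above the separated molecules at ωB97M-V/def2-TZVP//B3LYP-D3(BJ)/def2-SVP in the gas phase that comes to 18.8 kcal/mol.

The enthalpy of activation is the heat content of the saddle point minus that of the separated molecules, with vibrational and thermal energy counted in. I write down a barrier in enthalpy above the separated molecules at ωB97M-V/def2-TZVP//B3LYP-D3(BJ)/def2-SVP in the gas phase that comes to 18.1 kcal/mol.

Free energy is next, and here I find a barrier in free energy (harmonic, 1 atm) above the separated molecules at ωB97M-V/def2-TZVP//B3LYP-D3(BJ)/def2-SVP in the gas phase that comes to 32.1 kcal/mol. Treating the low modes after Grimme, I get a barrier in free energy (low modes after Grimme, 1 atm) above the separated molecules at ωB97M-V/def2-TZVP//B3LYP-D3(BJ)/def2-SVP in the gas phase that comes to 32.2 kcal/mol. Then I change the standard state. The harmonic route yields a barrier in free energy (harmonic, 1 M) above the separated molecules at ωB97M-V/def2-TZVP//B3LYP-D3(BJ)/def2-SVP in the gas phase that comes to 30.2 kcal/mol. The Grimme route yields a barrier in free energy (low modes after Grimme, 1 M) above the separated molecules at ωB97M-V/def2-TZVP//B3LYP-D3(BJ)/def2-SVP in the gas phase that comes to 30.3 kcal/mol.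

I turn to the method now, and keeping the structures of the saddle point and of the minima on both sides as B3LYP-D3(BJ)/def2-SVP gave them, the barrier in electronic energy above the separated molecules in the gas phase is 5.9 kcal/mol at B3LYP-D3(BJ)/def2-SVP, 6.6 kcal/mol at B3LYP-D3(BJ)/6-31G(d), 5.9 kcal/mol at PBE0-D3(BJ)/def2-SVP, 14.5 kcal/mol at PBE0-D3(BJ)/def2-TZVP and 17.3 kcal/mol at ωB97M-V/def2-TZVP. I take the comparisons one by one. Set against B3LYP-D3(BJ)/def2-SVP, B3LYP-D3(BJ)/6-31G(d)//B3LYP-D3(BJ)/def2-SVP moves the barrier, counted from the separated molecules, by 0.7 kcal/mol, which counts as about the same, both in electronic energy in the gas phase. Next, set against B3LYP-D3(BJ)/def2-SVP, PBE0-D3(BJ)/def2-SVP//B3LYP-D3(BJ)/def2-SVP moves the barrier, counted from the separated molecules, by 0.0 kcal/mol, which counts as about the same, both in electronic energy in the gas phase. Then, set against B3LYP-D3(BJ)/def2-SVP, PBE0-D3(BJ)/def2-TZVP//B3LYP-D3(BJ)/def2-SVP raises the barrier, counted from the separated molecules, by 8.6 kcal/mol, both in electronic energy in the gas phase.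

Where does the step lead? The path ends at a reaction energy of -32.5 kcal/mol in electronic energy between the minima at the two ends of the path at ωB97M-V/def2-TZVP//B3LYP-D3(BJ)/def2-SVP in the gas phase. I also note a reaction energy of -37.1 kcal/mol in electronic energy between the minima at the two ends of the path at B3LYP-D3(BJ)/def2-SVP in the gas phase. The calculation adds a reaction energy of -38.6 kcal/mol in electronic energy between the separate, relaxed molecules of the two sides at ωB97M-V/def2-TZVP//B3LYP-D3(BJ)/def2-SVP in the gas phase. The blind forecast of -31.0 kcal/mol for the reaction energy in electronic energy between the separate, relaxed molecules of the two sides at ωB97M-V/def2-TZVP//B3LYP-D3(BJ)/def2-SVP in the gas phase lies 7.6 kcal/mol over the calculated value.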